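The groups on the reacting atoms can be read straight from the drawing of `CC(=O)c1ccc([C@H:7]2[CH2:2][C:5](=O)[O:6]2)cc1>>CC(=O)c1ccc([CH:7]=[CH2:2])cc1.O=[C:5]=[O:6]`: C7 bears one hydrogen and a benzene ring, C2 is a methylene carbon with two hydrogens, C5 is a carbonyl carbon with its exocyclic oxygen, and O6 is a ring oxygen with no further substituent. As drawn, from left to right, this step is a loss of carbon dioxide from a beta-lactone ([2+2] cycloreversion to an alkene). The reactant holds two carbonyl groups. One belongs to an acetyl group, which stands on the benzene ring para to C7 and carries none of the labels. The other is the lactone carbonyl at C5, whose carbon is bonded to C2, to O6 and to the exocyclic oxygen. The lactone ring has four members, running from C7 to C2, on to C5, on to O6 and back to C7. C7 is the one stereocentre of the molecule, drawn with a defined configuration, and the benzene ring stands directly on it. C2 lies between C7 and the carbonyl carbon and bears hydrogens alone. Two bonds of the ring break: C2-C5 and C7-O6. The two remaining ring bonds are C2-C7 and O6-C5, and each rises to a double bond. On the right stand two separate molecules. The alkene `[CH2:2]=[CH:7]c1ccc(C(C)=O)cc1` has a new vinyl group para to the acetyl group, with C7 now a ring-bearing alkene carbon and C2 a terminal methylene carbon. Carbon dioxide, `O=[C:5]=[O:6]`, has C5 doubly bonded to O6 and to the exocyclic oxygen of the lactone. Both barriers are electronic energies in the gas phase, counted from the reactant at its lowest located minimum, on geometries from B3LYP-D3(BJ)/def2-SVP. From B3LYP-D3(BJ)/def2-SVP to ωB97M-V/def2-TZVP this step's barrier goes from 33.3 kcal/mol to 40.3 kcal/mol: by +7.0 kcal/mol. Of its class 166 steps are computed alike: for them that move has a median of +6.4 kcal/mol, and eight of ten lie between +4.3 kcal/mol and +8.0 kcal/mol: this step lies inside that span. For a next step of this class computed alike: add the class's median to the barrier at B3LYP-D3(BJ)/def2-SVP and allow for 2.1 kcal/mol: so near the sum came to the barrier at ωB97M-V/def2-TZVP in eight of ten or more of these steps. Held against this step: the sum, 39.7 kcal/mol, lies 0.6 kcal/mol from the barrier at ωB97M-V/def2-TZVP, 40.3 kcal/mol: inside the allowance.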